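Let us start at the reactant end, where you have two separate molecules and every bond is still as drawn. One is the imine `[NH:2]=[CH2:4]`, with N2 doubly bonded to the methylene carbon C4. The other is `O[N:5]=[N+:8]=[N-:7]`, a chain of three nitrogens: N5 carries the hydroxyl group, N8 sits in the middle with the formal positive charge, and N7 is the terminal atom with the formal negative charge. The product is `O[N:5]1[NH:2][CH2:4][N:7]=[N:8]1`.

What has to happen to get there? Read it off the drawings. C4-N7 forms. N5-N2 forms. C4-N2 drops to a single bond, and so does N5-N8. The product ring holds five atoms, namely N5, N2, C4, N7 and N8, and the hydroxyl group stays on N5 throughout. At the transition state the reacting atoms likewise form a ring of five atoms.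

That leaves you with questions the drawings cannot settle. Does the path run through an intermediate or not? Where on the path does the transition state lie? How high is it? How far has each of the two new bonds come at a given point?

Before you walk along the path you need two conventions. On the bonds, by bond order is meant the Wiberg bond order in the IAO basis, by charge the IAO charge. On the energies, what follows is electronic energy at B3LYP-D3(BJ)/def2-SVP in the gas phase wherever nothing else is named, with each barrier counted from the complex of the two partners.

Now the overall shape: in the calculation, the path runs in one stage. You can then follow a single climb and a single descent, keeping your eye on the two contacts that close the ring.

Stop partway up and look at the two gaps, carbon to terminal nitrogen and nitrogen to nitrogen: at 26% of the stretch of the path in which the bonds change the electronic energy at B3LYP-D3(BJ)/def2-SVP in the gas phase is 22.8 kcal/mol above the complex of the two partners, with C4-N7 at 2.28 Å (bond order 0.18), N5-N2 at 2.27 Å (0.14).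

Where is the top? The computed path says that the transition state comes at 49% of the stretch of the path in which the bonds change. And judged by how far the bond changes have come, the transition state is central.

How high is that top? The geometry's own level yields a barrier in electronic energy above the complex of the two partners at B3LYP-D3(BJ)/def2-SVP in the gas phase that comes to 27.6 kcal/mol. A second energy evaluation on the same geometries returns a barrier in electronic energy above the complex of the two partners at ωB97M-V/def2-TZVP//B3LYP-D3(BJ)/def2-SVP in the gas phase that comes to 29.2 kcal/mol.

You asked how far along each new bond is. For the carbon-nitrogen contact, C4-N7 is half changed at 52% of the stretch of the path in which the bonds change. For the nitrogen-nitrogen contact, N5-N2 is half changed at 62% of that stretch.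

Now go on past the top, to the product end of the stretch. What should you look at there? The same two distances and their bond orders, now inside a closed ring, and the energy that goes with them: at 100% of the stretch of the path in which the bonds change the electronic energy at B3LYP-D3(BJ)/def2-SVP in the gas phase is 2.4 kcal/mol above the complex of the two partners, with C4-N7 at 1.50 Å (bond order 0.97), N5-N2 at 1.52 Å (0.92).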